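`C/[N:5]=[N+:2](\C)[N-:8]C(=O)C(F)(F)F.Br[C:3]#[CH:4]>>C[N:5]1[N:2](C)[N:8](C(=O)C(F)(F)F)[CH:4]=[C:3]1Br`

`C/[N:5]=[N+:2](\C)[N-:8]c1cc(F)cc(F)c1.Br[C:3]#[CH:4]>>C[N:5]1[N:2](C)[N:8](c2cc(F)cc(F)c2)[CH:4]=[C:3]1Br`

Each of the two reactions drawn here, read from left to right, is a 1,3-dipolar cycloaddition of an azimine to an alkyne.

Same in both reactions: the alkyne, bromoacetylene, with bromine on C3 and hydrogen on C4, and the azimine core, a chain of three nitrogens running N5, N2, N8. N5 and N2 each carry a methyl group. As drawn, N5 is doubly bonded to N2, N2 holds the formal positive charge and N8 holds the formal negative charge. The bond changes are the same for the trifluoroacetyl member and the 3,5-difluorophenyl member. Two bonds form: N5-C3 and N8-C4. No bond breaks. N5-N2 drops to a single bond, and C3-C4 goes from a triple bond to a double bond.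

One thing differs: the group on N8. N8 is one end of the new N8-C4 bond, and the group sits directly on it. In the trifluoroacetyl member, N8 is bonded to the carbonyl carbon of a trifluoroacetyl group, whose other carbon carries three fluorines. In the 3,5-difluorophenyl member, N8 is bonded to a carbon of a benzene ring with a fluorine on each of the two meta positions.

Each product is a ring of five atoms with no formal charges, closed through N5, N2, N8, C4 and C3. The ring holds the C3-C4 double bond, with bromine on C3, hydrogen on C4, methyl groups on N5 and N2, and the varied group on N8.

The level B3LYP-D3(BJ)/def2-SVP and the gas phase apply to every barrier here; at 1.0 kcal/mol or less a gap counts as too close to call; the geometries come from B3LYP-D3(BJ)/def2-SVP for both kinds of energy, the harmonic frequencies from the same level; for either member a barrier is the height above the separated molecules; the free energies are for 298.15 K, each molecule taken as an ideal gas at 1 atm; at the saddle point the two molecules move as one: of two molecules' translation and rotation only one molecule's is left, and the free energy counts that loss where the electronic energy does not.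

The trifluoroacetyl member comes to a barrier of 5.9 kcal/mol in electronic energy, the 3,5-difluorophenyl member to one of 11.1 kcal/mol: the two lie 5.2 kcal/mol apart, and the trifluoroacetyl member has the lower barrier.

In free energy the barrier is 18.6 kcal/mol for the trifluoroacetyl member and 23.1 kcal/mol for the 3,5-difluorophenyl member: the trifluoroacetyl member has the lower barrier, by 4.5 kcal/mol.

With the change of the kind of energy the trifluoroacetyl member's barrier moves by +12.7 kcal/mol and the 3,5-difluorophenyl member's by +12.0 kcal/mol; with its sign, as the 3,5-difluorophenyl member's barrier less the trifluoroacetyl member's, the gap reads +5.2 kcal/mol and then +4.5 kcal/mol: a move of 0.7 kcal/mol.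

Across 546 counted pairs of 368 reactions in this class, barriers move by 13.2 kcal/mol in the median, gaps by 0.5 kcal/mol, each taken without its sign; in eight of ten pairs the gap moves by 1.0 kcal/mol at most; the order that is called in electronic energy, in 364 pairs, stands in free energy in 324, is turned round in 1 and is too close to call in 39; the class's count takes in this pair too.

Where a further pair of the class comes in, the gap in electronic energy carries over to free energy as it is, within 1.0 kcal/mol in eight cases of ten; against a gap's 0.5 kcal/mol, a barrier's own median move is 13.2 kcal/mol: twice as much or more; these numbers are on the change of the kind of energy alone, not on how true the harmonic treatment is.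

The gap of this pair moves by 0.7 kcal/mol, which lies within the 1.0 kcal/mol that covers eight cases of ten; the order of the two holds, with the trifluoroacetyl member the lower in electronic energy as in free energy.

How often such an estimate holds was counted on some computed cases of the class; for further cases it may hold less often.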